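In `CC(=O)Oc1cc[c:4]([O:8]/[C:7](C)=[N:6]/C)cc1>>CC(=O)Oc1cc[c:4]([N:6](C)[C:7](C)=[O:8])cc1`, C4-N6 forms. In the same step, C4-O8 breaks. The step drawn here, read from left to right, is a Chapman rearrangement. The reactant `C/[N:6]=[C:7](\C)[O:8][c:4]1ccc(OC(C)=O)cc1` is an aryl imidate. Its six-membered benzene ring carries two oxygen substituents in para relation. C4 is the ring carbon that bears O8; the ring carbon opposite it bears the oxygen of an acetate ester group, and none of the bonds of that ester group change in the step as drawn. O8 has two single bonds, one to C4 and one to C7. C7 bears a methyl group and O8, and it carries the double bond to N6. N6 bears a methyl group of its own beside C7, and no hydrogen stands on N6, O8 or C7. C4, O8, C7 and N6 make an open chain of four atoms, with C4 and N6 at its two ends, and the new bond C4-N6 joins those two ends. O8-C7 rises to a double bond, and C7-N6 drops to a single bond. The product `CC(=O)Oc1cc[c:4]([N:6](C)[C:7](C)=[O:8])cc1` is a tertiary amide: C4 now bears N6 in place of O8, N6 bears the ring, its methyl group and C7, and C7 bears O8 as a carbonyl oxygen along with its methyl group. The benzene ring stands on both sides of the arrow, and no new ring is drawn in the product.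

Gas phase, electronic energies, barriers from the reactant at its lowest located minimum; the geometries come from B3LYP-D3(BJ)/def2-SVP. 40.9 kcal/mol at B3LYP-D3(BJ)/def2-SVP, 40.2 kcal/mol at B3LYP-D3(BJ)/def2-TZVP: this step's barrier moves by -0.7 kcal/mol between the two. In its class, 117 steps computed alike, the same change comes to -0.5 kcal/mol in the median and to between -1.8 kcal/mol and +0.1 kcal/mol in eight of ten: this step lies inside that span. A small median move, -0.5 kcal/mol: what counts on a next step of this class computed alike is the allowance, 1.3 kcal/mol around the barrier at B3LYP-D3(BJ)/def2-SVP with the median added: it held in eight of ten or more of these steps. On this step itself 40.9 kcal/mol with the median added gives 40.4 kcal/mol, 0.2 kcal/mol from the 40.2 kcal/mol at B3LYP-D3(BJ)/def2-TZVP: within that allowance; without the median added the miss is 0.7 kcal/mol; this step is itself among the 117 steps counted.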